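Which bonds change between which atoms in this step, what sits at the reacting atoms, and how high is its barrier? The groups at the reacting atoms can be read from the drawing: `Brc1ccc(/[N:8]=[CH:6]/[O:1][c:7]2ccccc2)cc1>>Brc1ccc([N:8]([CH:6]=[O:1])[c:7]2ccccc2)cc1`. As drawn, from left to right, this step is a Chapman rearrangement.

In the reactant `Brc1ccc(/[N:8]=[CH:6]/[O:1][c:7]2ccccc2)cc1`, C6 bears one hydrogen and stands between two heteroatoms, joined to N8 by a double bond and to O1 by a single bond. N8 carries a para-bromophenyl group, with the bromine on the ring carbon opposite the one bonded to N8. O1 carries an unsubstituted phenyl group, and C7 is the ring carbon bonded to O1. Across the double bond as drawn, the bromophenyl group and O1 stand on opposite sides. The reacting atoms are O1, C6, N8 and C7, and they form a chain in the reactant: C7 on O1, O1 on C6, C6 on N8.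

Four bonds change. C7-O1 breaks and C7-N8 forms, so the phenyl group passes from O1 to N8. In the same step, O1-C6 rises to a double bond and C6-N8 drops to a single bond. Both benzene rings stay intact, the bromine stays on its ring, and the hydrogen stays on C6.

The product `[O:1]=[CH:6][N:8]([c:7]1ccccc1)c1ccc(Br)cc1` is a formamide. Its new bond is C7-N8, so N8 bears the phenyl group, the bromophenyl group and C6, while C6 bears the hydrogen and a double bond to O1.

The geometries come from B3LYP-D3(BJ)/def2-SVP; the barriers, electronic energies in the gas phase, count from the reactant at its lowest located minimum. At B3LYP-D3(BJ)/def2-SVP this step's barrier is 44.8 kcal/mol, at B3LYP-D3(BJ)/def2-TZVP 43.1 kcal/mol: a move by -1.7 kcal/mol. Over 117 steps of the class, computed alike, that change has a median of -0.5 kcal/mol; its middle eight tenths run from -1.8 kcal/mol to +0.1 kcal/mol: this step lies inside that span. A small median move, -0.5 kcal/mol: what counts on a next step of this class computed alike is the allowance, 1.3 kcal/mol around the barrier at B3LYP-D3(BJ)/def2-SVP with the median added: it held in eight of ten or more of these steps. On this step itself 44.8 kcal/mol with the median added gives 44.3 kcal/mol, 1.2 kcal/mol from the 43.1 kcal/mol at B3LYP-D3(BJ)/def2-TZVP: within that allowance; taken as it is, the barrier at B3LYP-D3(BJ)/def2-SVP misses that at B3LYP-D3(BJ)/def2-TZVP by 1.7 kcal/mol; this step is itself among the 117 steps counted.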